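On seeing the structures the forecaster thought of the trifluoromethyl group before anything else. The step as drawn is `CC(C)/[CH:7]=[S+:9]/[O-:3].C/[CH:5]=[CH:4]\C(F)(F)F>>CC(C)[C@@H:7]1[S:9][O:3][C@@H:5](C)[C@H:4]1C(F)(F)F`.

The step drawn here, read from left to right, is a 1,3-dipolar cycloaddition of a sulfine (a thiocarbonyl oxide) to an alkene.

Partner A is `CC(C)/[CH:7]=[S+:9]/[O-:3]`, which bears O3, C7 and S9, and partner B is `C/[CH:5]=[CH:4]\C(F)(F)F`, which bears C4 and C5. Two new bonds form, C7-C4 and O3-C5, and the product ring holds five atoms: C7, S9, O3, C5 and C4. C7-S9 and C4-C5 drop to single bonds.

What has to be known about the two new bonds? The forecaster reasoned that the trifluoromethyl group on C4 should lower the alkene's orbitals and make its double bond electron poor. It reasoned that such a double bond should favour engagement with the carbon end of the dipole. The forecaster concluded that C7-C4 should be the shorter of the two new contacts at the transition state, with O3-C5 slightly longer.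

How high should the barrier be? The forecaster argued that sulfines should be less reactive than many nitrogen-based dipoles. It reasoned that three substituents around the forming ring should cost energy. The forecaster thought that bringing two molecules together should add an entropic penalty to a free-energy barrier. And what should the transition state look like? The forecaster expected a central position, neither very early nor very late.

Now to the calculation, one question at a time. Does anything stand between the two ends of the path? The path runs in one stage. The saddle point has a single imaginary frequency of 406i cm-1.

How close have the two carbons come at that point? The optimised structure has C7-C4 at 2.31 Å at the transition state. The forecast of 2.22 Å for C7-C4 is 0.09 Å shorter than the calculated value and counts as a hit.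

And the oxygen and its carbon partner? The same structure has O3-C5 at 2.07 Å. The forecast of 2.35 Å for O3-C5 is 0.28 Å longer than the calculated value. The guess that C7-C4 would be the shorter of the two new contacts does not hold: O3-C5 is the shorter. For scale, the closed ring has C7-C4 at 1.55 Å at the product end of the path and O3-C5 at 1.42 Å.

Lengths alone leave open how far each bond has travelled, and that needs a measure. Charges are IAO charges and bond orders are Wiberg bond orders in the IAO basis, at B3LYP-D3(BJ)/def2-SVP. The bond order of C7-C4 at the transition state, 0.35, and that of O3-C5, 0.35, are about the same. The three bonds already in place stand at a bond order of 1.35 for C7-S9 at the transition state, a bond order of 1.46 for C4-C5 and a bond order of 1.12 for S9-O3. Set against their full change, C7-C4 stands at 35% of its change in bond order, and O3-C5 stands at 36% of its change in bond order. O3-C5 and C7-C4 are about equally far along at the transition state, with a synchronicity of 0.98 at the transition state. On average the two forming bonds stand at 35% of their change in bond order at the transition state. The blind forecast that the transition state would be central does not hold: the transition state is early.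

What happens to the charge at the two ends of the dipole? The oxygen end has a charge of -0.80 e on O3 at the reactant end of the path, and then a charge of -0.70 e on O3 at the transition state. The carbon end has a charge of -0.36 e on C7 at the reactant end of the path, and then a charge of -0.26 e on C7 at the transition state.

Which frontier pairing offers the narrower gap? The gap from the HOMO of partner A to the LUMO of partner B at B3LYP-D3(BJ)/def2-SVP, 6.0 eV, and the gap from the HOMO of partner B to the LUMO of partner A at B3LYP-D3(BJ)/def2-SVP, 5.9 eV, are about the same.

Before any energy can be trusted, its terms must be fixed. The level is ωB97M-V/def2-TZVP//B3LYP-D3(BJ)/def2-SVP in the gas phase and the energies are given in free energy (harmonic, 1 M), unless something else is named; a barrier is counted from the separated molecules. What does it cost to bend each partner into its saddle-point shape? The electronic distortion energy of partner A at B3LYP-D3(BJ)/def2-SVP in the gas phase, 13.2 kcal/mol, is larger than that of partner B, 9.4 kcal/mol. Against that cost stands an electronic interaction energy of -17.8 kcal/mol between the two distorted partners at the transition state at B3LYP-D3(BJ)/def2-SVP in the gas phase. The 13.2 kcal/mol of electronic energy to distort partner A, the 9.4 kcal/mol of electronic energy to distort partner B and the electronic interaction energy of -17.8 kcal/mol between them add up to the barrier of 4.8 kcal/mol in electronic energy above the separated molecules at B3LYP-D3(BJ)/def2-SVP in the gas phase.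

What remains is free energy. The step as a whole comes with a reaction energy of -20.6 kcal/mol in free energy (harmonic, 1 M) between the separate, relaxed molecules of the two sides at ωB97M-V/def2-TZVP//B3LYP-D3(BJ)/def2-SVP in the gas phase. And the climb itself, level by level? The barrier in free energy (harmonic, 1 M) above the separated molecules in the gas phase, always with the saddle point and the minima on both sides as optimised at B3LYP-D3(BJ)/def2-SVP, comes to 18.3 kcal/mol at B3LYP-D3(BJ)/def2-SVP, 29.4 kcal/mol at B3LYP-D3(BJ)/def2-TZVP, 27.6 kcal/mol at ωB97X-D/6-311+G(d,p), 34.3 kcal/mol at ωB97X-D/def2-TZVP and 31.0 kcal/mol at ωB97M-V/def2-TZVP. The blind forecast of 27.0 kcal/mol for the barrier in free energy (harmonic, 1 M) above the separated molecules at ωB97M-V/def2-TZVP//B3LYP-D3(BJ)/def2-SVP in the gas phase lies 4.0 kcal/mol under the calculated value.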